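Question: how high is the barrier of the double hydrogen transfer in `[CH2:7]=[C:2](N)CN(C)[CH2:9][NH2:3]`, how long are the two bonds to H9 at the saddle point, and where on the path does the transition state lie?

The forecaster could see the drawn structures of reactant and product, the list of bonds that change, and the level and medium of the calculation. It could see no energy, no optimised length and no bond order. The labelled reaction is `CN(C[C:2](N)=[CH2:7])[CH2:9][NH2:3]>>[H]/[N:3]=[CH:9]/N(C)C[CH:2](N)[CH3:7]`. Two hydrogens leave one end of the molecule and arrive at the other. H9 leaves the carbon C9, which sits between the tertiary nitrogen and the amino nitrogen N3, and H3 leaves N3. C9-H9 breaks and C2-H9 forms. N3-H3 breaks and C7-H3 forms. In the drawing C9-N3 rises to a double bond and C2-C7 drops to a single bond. The reacting atoms C9, H9, C2, C7, H3 and N3 close a ring of six at the transition state.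

The forecaster reasoned that H9 would travel as a hydride and H3 as a proton. It thought that the terminal carbon C7 should take the proton, and that C2 should then be ready to take the hydride. The forecaster argued that the lone pairs of the two nitrogens on C9 would push H9 out. It pictured the passage of H9 as geometrically cramped by the short link between C9 and C2, so that moving two hydrogens at once should cost much reorganisation. The forecaster judged that the push and pull of the two ends would temper this cost, and that the saturation of the double bond would help as well. From this balance it guessed its barrier. The forecaster expected H9 to stand roughly midway between C9 and C2, with the breaking bond stretched and the forming bond somewhat longer than it. It reasoned that a product somewhat more stable than the reactant, with a geometry forced by the link, should put the transition state in the middle of the path.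

Now the calculation, beginning with the geometry of H9. On the donor side the optimised structures have C9-H9 measuring 1.11 Å at the reactant end of the path and C9-H9 measuring 1.24 Å at the transition state. For this breaking bond, the forecast of 1.30 Å for C9-H9 came out 0.06 Å too long, which counts as a hit. On the acceptor side the saddle point shows C2-H9 measuring 1.69 Å, against C2-H9 measuring 1.11 Å at the product end of the path. The blind forecast of 1.48 Å for C2-H9 at the transition state came out 0.21 Å too short. The other hydrogen is found with N3-H3 measuring 1.54 Å and C7-H3 measuring 1.23 Å.

The energy comes next, and its convention is this: barriers are counted from the minimum at the reactant end of the path; unless something else is named they are given in electronic energy, in the gas phase, at ωB97M-V/def2-TZVP//B3LYP-D3(BJ)/def2-SVP. The climb from `C=C(N)CN(C)CN` to the saddle point comes out as a 63.0 kcal/mol barrier in electronic energy above the minimum at the reactant end of the path at ωB97M-V/def2-TZVP//B3LYP-D3(BJ)/def2-SVP in the gas phase. Set against this value, the blind forecast of 40.0 kcal/mol for the barrier in electronic energy above the minimum at the reactant end of the path at ωB97M-V/def2-TZVP//B3LYP-D3(BJ)/def2-SVP in the gas phase came out 23.0 kcal/mol too low. The step as a whole has a reaction energy of -15.6 kcal/mol in electronic energy between the minima at the two ends of the path at ωB97M-V/def2-TZVP//B3LYP-D3(BJ)/def2-SVP in the gas phase.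

What remains is the place of the transition state on the path, which is read from bond orders; the bond orders are of Wiberg's kind, in the IAO basis and the charges are IAO charges, at B3LYP-D3(BJ)/def2-SVP. For the pair of bonds to H9, C9-H9 has covered 28% of the way to its product bond order at the transition state and C2-H9 has covered 26% of the way to its product bond order. For the pair of bonds to H3, N3-H3 has covered 69% of the way to its product bond order and C7-H3 has covered 66% of the way to its product bond order. Over all of them, the four forming and breaking bonds have made 47% of their change in bond order on average. As to position, the blind forecast that the transition state would be central holds: the transition state is central.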